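Read from the structures, the reaction `c1ccc([N+:2](=[NH:5])[NH-:9])cc1.[CH:7]#[CH:1]>>c1ccc([N:2]2[NH:5][CH:7]=[CH:1][NH:9]2)cc1` places a single phenyl group on the central nitrogen of a three-nitrogen chain, and nothing but hydrogen on any other reacting atom. That central atom, N2, carries a formal positive charge. N5 is joined to it by a double bond and bears one hydrogen. N9 is joined to it by a single bond, bears one hydrogen and carries a formal negative charge. As drawn, the two ends of the chain differ in bond order and formal charge, and the phenyl group stands next to both of them. The partner is acetylene: C7 and C1 are joined by a triple bond, each carries one hydrogen, and no group stands on either carbon.

The product `[CH:1]1=[CH:7][NH:5][N:2](c2ccccc2)[NH:9]1` shows what has to happen. N5 is bonded to C7 and N9 to C1, so the ends of the nitrogen chain are tied to the two carbons and a five-membered ring closes, running N2, N5, C7, C1, N9. N5-C7 and N9-C1 are the two new bonds, and both form in the same step. In the drawn product N2 has three single bonds, to N5, to N9 and to the phenyl group, and the formal charges are gone. N5 and N9 each keep their hydrogen, and so do C7 and C1, which now share a double bond within the ring. The phenyl group lies outside that ring, and none of its bonds is among those that change. At the saddle point the reacting atoms form a ring of five atoms. The drawings leave open how high the barrier of this step is.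

Each number in a solvent rests on single points at the gas-phase geometries, in electronic energy at B3LYP-D3(BJ)/def2-SVP, and is set against the gas phase; the barrier is counted from the complex of the two partners; up to 0.5 kcal/mol counts as about the same. The calculation gives the step a barrier of 13.9 kcal/mol in the gas phase. Acetonitrile raises the barrier by 1.0 kcal/mol in the conductor-like model and raises it by 0.6 kcal/mol in SMD. Toluene raises the barrier by 0.6 kcal/mol in the conductor-like model and raises it by 0.2 kcal/mol in SMD: the second counts as about the same as in the gas phase. Acetonitrile and toluene leave the barrier about where the other does, 0.4 kcal/mol apart, both in the conductor-like model. By charge is meant the IAO charge. The labelled atoms are the three nitrogens N2, N5 and N9 of the chain and the two carbons C7 and C1 of the triple bond; at them N5-C7 and N9-C1 form, N5-N2 drops to a single bond and C7-C1 drops to a double bond. Signs aside, the labelled atoms bear 0.24 e less charge at the transition state than at the reactant end of the path. In every 100 steps computed alike whose labelled atoms bear over 0.10 e less charge, signs aside, at the transition state, acetonitrile in the conductor-like model lowers the barrier in 31, raises it in 31 and leaves it about the same in 38: this step belongs to the 31 with the higher barrier; in SMD acetonitrile raises this step's barrier.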